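Here is the step: `CCOC(=O)[C:9](/[CH:4]=[CH:8]/COC[CH:7]=[CH2:1])=[CH2:6]>>CCOC(=O)[C:9]1=[CH:4][C@@H:8]2COC[C@H:7]2[CH2:1][CH2:6]1`. The forecaster thought of one event that would close two new bonds. The step drawn here, read from left to right, is an intramolecular Diels-Alder reaction.

I read the drawing myself now. C8-C7 forms. C6-C1 forms. The chain C6, C9, C4, C8 holds two double bonds. C9-C6 drops to a single bond, and C8-C4 drops to a single bond. C4-C9 rises to a double bond. C7-C1 drops to a single bond as well. The ester group stands on C9. C7 is tied to C8 through three atoms: a methylene, the ether oxygen, another methylene. The product carries a six-membered carbon ring fused to a five-membered ring that contains the oxygen.

I follow the forecaster to the barrier. The forecaster reasoned that the ester group would pull electron density out of the chain. It thought the plain alkene would offer no strong partner for that pull. The forecaster concluded that the entropic gain of the tether and the slight polarisation should carry the reaction. It guessed a barrier from those two things.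

Then the lengths. The forecaster argued that the tether would hold C7 close to C8. C8-C7 should be the shorter bond at the transition state, and the forecaster expected it to be the more advanced one. C6-C1 should trail it, and the forecaster guessed a longer value there. The trans ring fusion was thought to stretch C6-C1 a little further. The forecaster judged that neither bond would be close to formed or very long. It concluded that the transition state would be central.

I go to the calculation now. Energy needs its convention: what follows is electronic energy at ωB97M-V/def2-TZVP on geometries from B3LYP-D3(BJ)/def2-SVP in the gas phase, with each barrier counted from the reactant at its lowest located minimum, wherever nothing else is named. The climb comes out as a barrier that comes to 22.7 kcal/mol above the reactant at its lowest located minimum, in electronic energy at ωB97M-V/def2-TZVP//B3LYP-D3(BJ)/def2-SVP in the gas phase. The blind forecast of 24.0 kcal/mol for the barrier in electronic energy above the reactant at its lowest located minimum at ωB97M-V/def2-TZVP//B3LYP-D3(BJ)/def2-SVP in the gas phase turned out 1.3 kcal/mol too high, which counts as a hit. The far side of the step lies at a reaction energy of -40.3 kcal/mol between the reactant and the product, each at its lowest located minimum, in electronic energy at ωB97M-V/def2-TZVP//B3LYP-D3(BJ)/def2-SVP in the gas phase.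

I settle the character of the saddle next. The structure carries a single imaginary frequency of 444i cm-1. Along the path the bonds change in one stage.

I take the tethered bond now. In the optimised structure I find C8-C7 at 2.25 Å at the transition state. The forecast of 2.15 Å for C8-C7 turned out 0.10 Å too short, which counts as a hit. The other new bond is next. Here the calculation has C6-C1 at 2.28 Å. The forecast of 2.35 Å for C6-C1 turned out 0.07 Å too long, which counts as a hit. I set the two side by side. C8-C7 at the transition state, 2.25 Å, and C6-C1, 2.28 Å, are about the same. The finished bonds stand at C8-C7 at 1.53 Å at the product end of the path and C6-C1 at 1.54 Å.

Lengths are one measure. I want a second one. The charges are IAO charges and the bond orders are of Wiberg's kind, in the IAO basis, at B3LYP-D3(BJ)/def2-SVP. The new bonds carry a C8-C7 bond order of 0.30 at the transition state and a C6-C1 bond order of 0.36. By this measure, the forecast that C8-C7 would be the more advanced bond does not hold. The old framework has numbers of its own. The bond gaining double-bond character stands at a C4-C9 bond order of 1.29. The three bonds on their way to single bonds show a C8-C4 bond order of 1.53, a C9-C6 bond order of 1.48 and a C7-C1 bond order of 1.55.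

I look at the motion over the saddle. C8-C7 makes up 39% of the stretching of the two forming bonds in the imaginary mode, and C6-C1 makes up 61% of the stretching of the two forming bonds in the imaginary mode.

One question remains: how far along is the path here? C8-C7 has covered 30% of the way to its product bond order at the transition state, and C6-C1 has covered 35% of the way to its product bond order. The two forming bonds have made 33% of their change in bond order on average. The blind forecast that the transition state would be central does not hold: the transition state is early.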